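Start with the drawing. `CC[N+:5](=[CH2:9])[O-:7]` is a nitrone: N5 carries an ethyl group and the formal positive charge, O7 carries the formal negative charge, and C9 is a methylene end with two hydrogens. `N#Cc1cccc([C:8]#[CH:4])c1` is a terminal alkyne: C4 holds one hydrogen, and C8 holds the aryl ring, with a cyano group meta to the alkyne on that ring. C9 and C4 bear only hydrogen, so the one substituent on the reacting alkyne carbons is that aryl ring on C8.

The two ends of the nitrone, C9 and O7, both have to bond to the alkyne, and the alkyne has two carbons to offer. That gives two ways to join them. Each way closes a five-membered ring holding N5, O7, C9, C4 and C8. One way is `CC[N+:5](=[CH2:9])[O-:7].N#Cc1cccc([C:8]#[CH:4])c1>>CC[N:5]1[CH2:9][CH:4]=[C:8](c2cccc(C#N)c2)[O:7]1`. Here C9-C4 forms and O7-C8 forms, and the aryl-bearing carbon ends up bonded to oxygen: the substituted carbon at oxygen path. The other way is `CC[N+:5](=[CH2:9])[O-:7].N#Cc1cccc([C:8]#[CH:4])c1>>CC[N:5]1[CH2:9][C:8](c2cccc(C#N)c2)=[CH:4][O:7]1`. Here C9-C8 forms and O7-C4 forms, and the aryl-bearing carbon ends up bonded to C9: the substituted carbon at carbon path. In both products C9-N5 drops to a single bond, and the triple bond of the alkyne ends as a double bond in the ring.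

The forecaster reasoned that the filled orbital of the nitrone would meet the empty orbital of the alkyne. It reasoned that the empty orbital would lean toward C4 since the aryl ring would take part in the conjugation at C8. The forecaster mistakenly held that the filled orbital should have its larger amplitude on C9 because the oxygen lone pair would be lower in energy; in a nitrone that orbital is larger on the oxygen, O7. From that premise, the forecaster argued that matching the large lobes would pair C9 with C4. The forecaster expected that the substituted carbon at oxygen path would have the lower barrier. The forecaster judged that the unsubstituted C9 would discriminate only weakly between the paths, and it guessed a figure for the gap.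

The setting, unless another is named: electronic energy, ωB97M-V/def2-TZVP//B3LYP-D3(BJ)/def2-SVP, the gas phase, with a barrier measured from the separated molecules. The blind forecast that the substituted carbon at oxygen path would have the lower barrier holds: the barrier in electronic energy above the separated molecules at ωB97M-V/def2-TZVP//B3LYP-D3(BJ)/def2-SVP in the gas phase on the substituted carbon at oxygen path, 11.7 kcal/mol, is lower than that on the substituted carbon at carbon path, 13.1 kcal/mol. As for the size of the separation, the blind forecast of 2.0 kcal/mol for the gap by which the substituted carbon at oxygen path would lie below the other, both barriers taken in electronic energy above the separated molecules at ωB97M-V/def2-TZVP//B3LYP-D3(BJ)/def2-SVP in the gas phase, came out 0.6 kcal/mol too large, which counts as a hit.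

In the calculation, the barrier in electronic energy above the separated molecules at ωB97M-V/def2-TZVP//B3LYP-D3(BJ)/def2-SVP in the gas phase of the substituted carbon at carbon path lies 1.4 kcal/mol above that of the substituted carbon at oxygen path. The substituted carbon at oxygen path is favoured over the substituted carbon at carbon path, of the paths computed.

What can be read at the two saddle points? In both, the reacting atoms form a ring of five atoms. By bond order is meant the Wiberg bond order in the IAO basis, by charge the IAO charge, at B3LYP-D3(BJ)/def2-SVP. The transition state is early in both paths. On what the paths share, the two paths are about the same in the mean share of their change in bond order that the two forming bonds have made and the charge on C9, all at the transition state.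

What about the balance between the two forming bonds at each saddle point? The synchronicity at the transition state of the substituted carbon at oxygen path, 0.72, is smaller than that at the transition state of the substituted carbon at carbon path, 0.92. Looking at the two forming bonds separately, at the transition state of the substituted carbon at oxygen path, O7-C8 is less advanced than C9-C4.

Next, the charges on the atoms taking up the new bonds. At the oxygen end, the charge on O7 at the transition state of the substituted carbon at oxygen path, -0.44 e, is more negative than that at the transition state of the substituted carbon at carbon path, -0.40 e. The alkyne carbons show -0.24 e on C4 at the transition state of the substituted carbon at oxygen path and 0.00 e on C8. Turning to the other path, the same two carbons show -0.11 e on C8 at the transition state of the substituted carbon at carbon path and -0.11 e on C4.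

Then the products, each with its aryl ring on a different ring carbon. The reaction energy in electronic energy between the separate, relaxed molecules of the two sides at ωB97M-V/def2-TZVP//B3LYP-D3(BJ)/def2-SVP in the gas phase on the substituted carbon at carbon path, -50.2 kcal/mol, is higher than that on the substituted carbon at oxygen path, -51.3 kcal/mol.

One more look at the same two saddle points: the barrier in electronic energy above the separated molecules at B3LYP-D3(BJ)/def2-SVP in the gas phase on the substituted carbon at carbon path, 8.2 kcal/mol, is higher than that on the substituted carbon at oxygen path, 5.6 kcal/mol.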